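In `c1coc(/[CH:8]=[CH:2]/[CH:9]=[CH2:1])c1.c1coc([CH:4]=[O:6])n1>>c1coc([C@H:8]2[CH:2]=[CH:9][CH2:1][C@@H:4](c3ncco3)[O:6]2)c1` two new bonds have to be made, C1-C4 and C8-O6. C1 is the methylene end of the carbon chain, C4 the aldehyde carbon, C8 the chain carbon that bears the furan ring, and O6 the aldehyde oxygen. C4-O6 drops to a single bond. C1-C9 drops to a single bond. C2-C8 drops to a single bond. C9-C2 rises to a double bond. The product carries a six-membered ring of C8, C2, C9, C1, C4 and O6, with the furan ring on C8 and the oxazole ring on C4. The step drawn here, read from left to right, is a hetero-Diels-Alder reaction of a diene with a heterodienophile.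

The saddle point between the two sides has the reacting atoms in a ring of six atoms, and its shape is endo. That saddle point and the minima on both sides were optimised at B3LYP-D3(BJ)/def2-SVP. Every other level named below is a single point on those structures.

What does the step cost at the level of its own geometry, and what does it return? The level is B3LYP-D3(BJ)/def2-SVP in the gas phase, the energies are given in electronic energy and a barrier is counted from the separated molecules, unless something else is named. The calculation gives a barrier that comes to 17.2 kcal/mol above the separated molecules, in electronic energy at B3LYP-D3(BJ)/def2-SVP in the gas phase. For the two sides it has a -18.8 kcal/mol reaction energy between the separate, relaxed molecules of the two sides, in electronic energy at B3LYP-D3(BJ)/def2-SVP in the gas phase.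

What becomes of those two numbers at B3LYP/def2-SVP? The single point on the same structures brings a barrier that comes to 25.4 kcal/mol above the separated molecules, in electronic energy at B3LYP/def2-SVP//B3LYP-D3(BJ)/def2-SVP in the gas phase. Its counterpart for the whole step is a -8.4 kcal/mol reaction energy between the separate, relaxed molecules of the two sides, in electronic energy at B3LYP/def2-SVP//B3LYP-D3(BJ)/def2-SVP in the gas phase. From B3LYP-D3(BJ)/def2-SVP to B3LYP/def2-SVP//B3LYP-D3(BJ)/def2-SVP the barrier, counted from the separated molecules, rises by 8.2 kcal/mol; both barriers are in electronic energy in the gas phase.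

Which values belong to PBE0-D3(BJ)/def2-SVP, a level that keeps the basis set of the geometry's own level? For the saddle point the computed value is a barrier that comes to 14.6 kcal/mol above the separated molecules, in electronic energy at PBE0-D3(BJ)/def2-SVP//B3LYP-D3(BJ)/def2-SVP in the gas phase. The whole step comes out with a -27.3 kcal/mol reaction energy between the separate, relaxed molecules of the two sides, in electronic energy at PBE0-D3(BJ)/def2-SVP//B3LYP-D3(BJ)/def2-SVP in the gas phase. From B3LYP-D3(BJ)/def2-SVP to PBE0-D3(BJ)/def2-SVP//B3LYP-D3(BJ)/def2-SVP the barrier, counted from the separated molecules, falls by 2.6 kcal/mol; both barriers are in electronic energy in the gas phase.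

Where do the numbers stand at M06-2X/6-311+G(d,p), with a new functional and a new basis set? The saddle point now carries a barrier that comes to 20.2 kcal/mol above the separated molecules, in electronic energy at M06-2X/6-311+G(d,p)//B3LYP-D3(BJ)/def2-SVP in the gas phase. Beside it stands a -23.7 kcal/mol reaction energy between the separate, relaxed molecules of the two sides, in electronic energy at M06-2X/6-311+G(d,p)//B3LYP-D3(BJ)/def2-SVP in the gas phase. From B3LYP-D3(BJ)/def2-SVP to M06-2X/6-311+G(d,p)//B3LYP-D3(BJ)/def2-SVP the barrier, counted from the separated molecules, rises by 3.0 kcal/mol; both barriers are in electronic energy in the gas phase.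

The remaining two levels, ωB97X-D/def2-TZVP and ωB97M-V/def2-TZVP, share one basis set. What does the former of these give? The answer for the saddle point is a barrier that comes to 22.1 kcal/mol above the separated molecules, in electronic energy at ωB97X-D/def2-TZVP//B3LYP-D3(BJ)/def2-SVP in the gas phase. The two sides are separated by a -19.4 kcal/mol reaction energy between the separate, relaxed molecules of the two sides, in electronic energy at ωB97X-D/def2-TZVP//B3LYP-D3(BJ)/def2-SVP in the gas phase. From B3LYP-D3(BJ)/def2-SVP to ωB97X-D/def2-TZVP//B3LYP-D3(BJ)/def2-SVP the barrier, counted from the separated molecules, rises by 4.9 kcal/mol; both barriers are in electronic energy in the gas phase.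

And the latter? On the same structures the calculation arrives at a barrier that comes to 20.5 kcal/mol above the separated molecules, in electronic energy at ωB97M-V/def2-TZVP//B3LYP-D3(BJ)/def2-SVP in the gas phase. For the whole step there is a -23.4 kcal/mol reaction energy between the separate, relaxed molecules of the two sides, in electronic energy at ωB97M-V/def2-TZVP//B3LYP-D3(BJ)/def2-SVP in the gas phase. From B3LYP-D3(BJ)/def2-SVP to ωB97M-V/def2-TZVP//B3LYP-D3(BJ)/def2-SVP the barrier, counted from the separated molecules, rises by 3.3 kcal/mol; both barriers are in electronic energy in the gas phase.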